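Bonds to track in `COC(=O)C[C:6]1=[CH:7][CH:2]=[CH:8][C@:3]1(C)[CH:9]=O>>COC(=O)C[C:6]1=[C:3](C)[C@@H:8]([CH:9]=O)[CH:2]=[CH:7]1`: C9-C8 forms and C9-C3 breaks. C9 is the formyl carbon, with its hydrogen and its oxygen. On the left it hangs on C3, a ring carbon that also carries the methyl group and bears no hydrogen. On the right it hangs on C8, the ring neighbour of C3, and C8 bears one hydrogen on both sides. The ring has five carbons on both sides: C3, C6, C7, C2, C8. Drawn on the left, its double bonds are C7-C6 and C8-C2; drawn on the right, they are C3-C6 and C2-C7. So C3-C6 rises to a double bond and C2-C7 rises to a double bond, while C8-C2 drops to a single bond and C7-C6 drops to a single bond, in the same step. The side chain with the ester group stays on C6 on both sides.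

The step drawn here, read from left to right, is a [1,5]-sigmatropic shift of an acyl group around a cyclopentadiene ring.

The saddle point and the minima on both sides were optimised at B3LYP-D3(BJ)/def2-SVP; every other level here is a single point on those geometries. Open for me: how high is the barrier for carrying C9 from C3 over to C8, how far does that number differ from level to level, and where do the two sides of the step stand in energy at each level?

Energies are given in electronic energy at B3LYP-D3(BJ)/def2-SVP in the gas phase, unless something else is named, and a barrier is counted from the reactant at its lowest located minimum. I take the levels one functional after another, and within a functional one basis set after another. Opening with the pair that share a functional, in electronic energy in the gas phase, the change from B3LYP-D3(BJ)/def2-SVP to M06-2X/6-31G(d)//B3LYP-D3(BJ)/def2-SVP moves the barrier, counted from the reactant at its lowest located minimum, by 0.3 kcal/mol, which counts as about the same. Same functional, other basis set: in electronic energy in the gas phase, the change from B3LYP-D3(BJ)/def2-SVP to M06-2X/def2-TZVP//B3LYP-D3(BJ)/def2-SVP moves the barrier, counted from the reactant at its lowest located minimum, by 0.9 kcal/mol, which counts as about the same. On to the next functional: in electronic energy in the gas phase, the change from B3LYP-D3(BJ)/def2-SVP to ωB97M-V/def2-TZVP//B3LYP-D3(BJ)/def2-SVP moves the barrier, counted from the reactant at its lowest located minimum, by 0.4 kcal/mol, which counts as about the same. The last functional comes with two basis sets, and for the one with diffuse functions in its name in electronic energy in the gas phase, the change from B3LYP-D3(BJ)/def2-SVP to ωB97X-D/6-311+G(d,p)//B3LYP-D3(BJ)/def2-SVP moves the barrier, counted from the reactant at its lowest located minimum, by 0.0 kcal/mol, which counts as about the same. For the other one, in electronic energy in the gas phase, the change from B3LYP-D3(BJ)/def2-SVP to ωB97X-D/def2-SVP//B3LYP-D3(BJ)/def2-SVP moves the barrier, counted from the reactant at its lowest located minimum, by 0.5 kcal/mol, which counts as about the same.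

Now the barriers themselves, in the same order of levels.

Keeping the structures of the saddle point and of the minima on both sides as B3LYP-D3(BJ)/def2-SVP gave them, the barrier in electronic energy above the reactant at its lowest located minimum in the gas phase is 14.6 kcal/mol at B3LYP-D3(BJ)/def2-SVP, 14.3 kcal/mol at M06-2X/6-31G(d), 13.7 kcal/mol at M06-2X/def2-TZVP, 15.1 kcal/mol at ωB97M-V/def2-TZVP, 14.6 kcal/mol at ωB97X-D/6-311+G(d,p) and 15.2 kcal/mol at ωB97X-D/def2-SVP.

Last question: where the two sides of the step stand. The geometry's own level comes with a reaction energy in electronic energy between the separate, relaxed molecules of the two sides at B3LYP-D3(BJ)/def2-SVP in the gas phase that comes to 1.2 kcal/mol. Next comes a reaction energy in electronic energy between the separate, relaxed molecules of the two sides at M06-2X/6-31G(d)//B3LYP-D3(BJ)/def2-SVP in the gas phase that comes to 1.7 kcal/mol, and then a reaction energy in electronic energy between the separate, relaxed molecules of the two sides at M06-2X/def2-TZVP//B3LYP-D3(BJ)/def2-SVP in the gas phase that comes to 0.4 kcal/mol. The following pair is a reaction energy in electronic energy between the separate, relaxed molecules of the two sides at ωB97M-V/def2-TZVP//B3LYP-D3(BJ)/def2-SVP in the gas phase that comes to 0.2 kcal/mol and a reaction energy in electronic energy between the separate, relaxed molecules of the two sides at ωB97X-D/6-311+G(d,p)//B3LYP-D3(BJ)/def2-SVP in the gas phase that comes to -0.6 kcal/mol. The remaining entry is a reaction energy in electronic energy between the separate, relaxed molecules of the two sides at ωB97X-D/def2-SVP//B3LYP-D3(BJ)/def2-SVP in the gas phase that comes to 0.8 kcal/mol.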